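In the first reactant, `C[N-:7][N+:8]#[C:9]c1ccc(F)cc1`, a methyl group sits on N7 and a para-fluorophenyl ring on C9, with N8 between these two atoms and bearing no group of its own. In the second reactant, `CO[C:4]#[CH:5]`, a methoxy group sits on C4 through its oxygen, and C5 carries one hydrogen. The product is `CO[c:4]1[n:7](C)[n:8][c:9](-c2ccc(F)cc2)[cH:5]1`. As drawn, from left to right, this step is a 1,3-dipolar cycloaddition of a nitrile imine to an alkyne. The first reactant is drawn with a formal negative charge on N7 and a formal positive charge on N8, and N8 is joined to C9 by a triple bond. The second reactant is a terminal alkyne with a triple bond between C4 and C5. On the product side two new bonds join the two reactants: C9-C5 forms at the carbon bearing the fluorophenyl ring, and N7-C4 forms at the carbon bearing the methoxy group. No link between atoms drawn on the reactant side is gone from the product. In one Kekulé drawing of the product, C9-N8 drops to a double bond and C5-C4 drops to a double bond. The product is a pyrazole, a ring of five atoms in the order N7, N8, C9, C5, C4, and it carries no formal charge. The methyl group on N7 and the methoxy group on C4 stand on neighbouring ring atoms, and C5, between C9 and C4, bears the ring's one hydrogen. By reaction energy is meant the difference between the separate, relaxed molecules of the two sides; the energies are electronic, in the gas phase; both levels are run on one set of geometries, from B3LYP-D3(BJ)/def2-SVP. At B3LYP-D3(BJ)/def2-SVP this step's reaction energy is -120.8 kcal/mol; at B3LYP-D3(BJ)/def2-TZVP it is -111.8 kcal/mol; the shift is +9.0 kcal/mol. Among the 384 steps counted for this class, the shift has a median of +8.7 kcal/mol, eight of ten from +7.9 kcal/mol to +10.2 kcal/mol; among those counted, this step lies inside that span. With a further step of this class in hand, the estimate of the reaction energy at B3LYP-D3(BJ)/def2-TZVP is the value at B3LYP-D3(BJ)/def2-SVP plus 8.7 kcal/mol, allowing 1.5 kcal/mol, that span's farthest reach from its median; the margin tells how well the one level can stand in for the other in this class, not how accurate either is. Worked on this step, -120.8 kcal/mol plus 8.7 kcal/mol makes -112.1 kcal/mol; the value computed at B3LYP-D3(BJ)/def2-TZVP is -111.8 kcal/mol; the two values lie 0.3 kcal/mol apart, inside the margin.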